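Question: what is the barrier of this step, and how far does the number depend on how it is counted?

In `[CH:6]#[N+:9][NH-:8]`, C6 bears one hydrogen and is triply bonded to N9, which carries the positive formal charge, and N8 bears one hydrogen and the negative formal charge. In `FC(F)(F)C[C:7]#[CH:1]`, C1 bears one hydrogen and C7 bears a methylene group, and the trifluoromethyl group stands on that methylene. The reaction as drawn is `[CH:6]#[N+:9][NH-:8].FC(F)(F)C[C:7]#[CH:1]>>FC(F)(F)C[c:7]1[nH:8][n:9][cH:6][cH:1]1`.

As drawn, from left to right, this step is a 1,3-dipolar cycloaddition of a nitrile imine to an alkyne.

C6-C1 and N8-C7 are the two bonds that form, and they close a five-membered ring in `FC(F)(F)Cc1ccn[nH]1`.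

The forecaster reasoned that the trifluoromethyl group would act on the triple bond only inductively. It reasoned that this would make the alkyne a slightly better partner for the dipole. The barrier should then fall a little below that of an unactivated terminal alkyne. The forecaster expected a reaction that gives off energy, since two pi bonds would be traded for two sigma bonds and a new ring would be built.

How high is the saddle point? For this answer, the level is ωB97M-V/def2-TZVP//B3LYP-D3(BJ)/def2-SVP in the gas phase, the energies are given in electronic energy and a barrier is counted from the separated molecules, unless something else is named. On that convention the calculation gives a barrier that comes to 7.8 kcal/mol in electronic energy above the separated molecules at ωB97M-V/def2-TZVP//B3LYP-D3(BJ)/def2-SVP in the gas phase. Concerning this height, the blind forecast of 12.0 kcal/mol for the barrier in electronic energy above the separated molecules at ωB97M-V/def2-TZVP//B3LYP-D3(BJ)/def2-SVP in the gas phase turned out 4.2 kcal/mol too high.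

The kinds of energy come next, and the zero-point term brings a barrier that comes to 9.0 kcal/mol in electronic energy with zero-point energy above the separated molecules at ωB97M-V/def2-TZVP//B3LYP-D3(BJ)/def2-SVP in the gas phase. The enthalpy of activation is the enthalpy difference between the saddle point and the separated molecules, with zero-point and thermal terms included. For it the step has a barrier that comes to 8.4 kcal/mol in enthalpy above the separated molecules at ωB97M-V/def2-TZVP//B3LYP-D3(BJ)/def2-SVP in the gas phase. Free energy gives a barrier that comes to 20.5 kcal/mol in free energy (harmonic, 1 atm) above the separated molecules at ωB97M-V/def2-TZVP//B3LYP-D3(BJ)/def2-SVP in the gas phase. With the low modes treated differently, the same saddle point has a barrier that comes to 21.0 kcal/mol in free energy (low modes after Grimme, 1 atm) above the separated molecules at ωB97M-V/def2-TZVP//B3LYP-D3(BJ)/def2-SVP in the gas phase. Changing the standard state gives a barrier that comes to 18.6 kcal/mol in free energy (harmonic, 1 M) above the separated molecules at ωB97M-V/def2-TZVP//B3LYP-D3(BJ)/def2-SVP in the gas phase and a barrier that comes to 19.1 kcal/mol in free energy (low modes after Grimme, 1 M) above the separated molecules at ωB97M-V/def2-TZVP//B3LYP-D3(BJ)/def2-SVP in the gas phase.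

The geometries can also be kept while the method changes. Level after level on the same structures (the saddle point and the minima on both sides, from B3LYP-D3(BJ)/def2-SVP), the barrier in electronic energy above the separated molecules in the gas phase reads 4.1 kcal/mol at B3LYP-D3(BJ)/def2-SVP, 5.3 kcal/mol at M06-2X/6-31G(d), 9.0 kcal/mol at M06-2X/def2-TZVP, 10.0 kcal/mol at ωB97X-D/def2-TZVP and 7.8 kcal/mol at ωB97M-V/def2-TZVP. Set against the geometry's own level, going from B3LYP-D3(BJ)/def2-SVP to M06-2X/6-31G(d)//B3LYP-D3(BJ)/def2-SVP, in electronic energy in the gas phase, raises the barrier, counted from the separated molecules, by 1.2 kcal/mol. Likewise, going from B3LYP-D3(BJ)/def2-SVP to M06-2X/def2-TZVP//B3LYP-D3(BJ)/def2-SVP, in electronic energy in the gas phase, raises the barrier, counted from the separated molecules, by 4.9 kcal/mol. The third comparison is that going from B3LYP-D3(BJ)/def2-SVP to ωB97X-D/def2-TZVP//B3LYP-D3(BJ)/def2-SVP, in electronic energy in the gas phase, raises the barrier, counted from the separated molecules, by 5.9 kcal/mol.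

The step ends in the product ring. The path has a reaction energy that comes to -108.5 kcal/mol in electronic energy between the minima at the two ends of the path at ωB97M-V/def2-TZVP//B3LYP-D3(BJ)/def2-SVP in the gas phase. The geometry's own method has a reaction energy that comes to -105.8 kcal/mol in electronic energy between the minima at the two ends of the path at B3LYP-D3(BJ)/def2-SVP in the gas phase. The two sides have a reaction energy that comes to -112.9 kcal/mol in electronic energy between the separate, relaxed molecules of the two sides at ωB97M-V/def2-TZVP//B3LYP-D3(BJ)/def2-SVP in the gas phase. The blind forecast of -70.0 kcal/mol for the reaction energy in electronic energy between the separate, relaxed molecules of the two sides at ωB97M-V/def2-TZVP//B3LYP-D3(BJ)/def2-SVP in the gas phase turned out 42.9 kcal/mol too high.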